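Which bonds have to go in `C[C@@H:4]1[CH2:1][C@@H:8]2[CH:9]=[CH:5][C@H:2]1[CH:7]=[CH:11]2>>C[CH:4]=[CH2:1].[cH:8]1[cH:9][cH:5][cH:2][cH:7][cH:11]1`, and how high is the barrier?

Two bonds have to break, C8-C1 and C2-C4, and none forms anywhere in the step. To see what those two cuts do, read the reactant, `C[C@@H:4]1[CH2:1][C@H:8]2[CH:11]=[CH:7][C@@H:2]1[CH:5]=[CH:9]2`, atom by atom. It is a bicyclic hydrocarbon with two bridgehead carbons, C8 and C2, each carrying one hydrogen. Three bridges of two carbons each link them. One bridge is C9 and C5, joined by a double bond. Another is C11 and C7, also joined by a double bond. The third is saturated: C1 is a methylene carbon bonded to C8, and C4 bears the methyl group and is bonded to C2. Any two of these bridges, with C8 and C2, close a six-membered ring.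

Now make the two cuts. They lift the saturated bridge out whole, as a three-carbon piece made of C1, C4 and the methyl group. C4-C1 rises to a double bond, and that piece is propene, `[CH2:1]=[CH:4]C`. Left behind is the ring of C8, C9, C5, C2, C7 and C11, and it is the second product, `[cH:8]1[cH:9][cH:5][cH:2][cH:7][cH:11]1`. In the reactant this ring holds two double bonds and four single bonds. In the product all six ring bonds are of one kind, so C8-C9, C8-C11, C5-C2 and C2-C7 gain double-bond character, and C9-C5 and C7-C11 give up part of theirs. Count the electrons that move: four from the two breaking bonds and four from the two ring double bonds make eight. Six of them end up in the product ring and two in C4-C1.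

So how high is the pass that all this has to cross?

Each number in a solvent rests on single points at the gas-phase geometries, in electronic energy at B3LYP-D3(BJ)/def2-SVP, and is set against the gas phase; the barrier is counted from the minimum at the reactant end of the path; up to 0.5 kcal/mol counts as about the same. For this step the calculation finds a barrier of 28.5 kcal/mol in the gas phase. For acetonitrile, the conductor-like model lowers the barrier by 0.4 kcal/mol; SMD lowers it by 0.1 kcal/mol: both count as about the same as in the gas phase. For toluene, the conductor-like model lowers the barrier by 0.2 kcal/mol; SMD raises it by 0.2 kcal/mol: both count as about the same as in the gas phase. In the conductor-like model the barrier comes out about the same in acetonitrile and in toluene: 0.2 kcal/mol apart. The charges are IAO charges. The labelled atoms are the six ring carbons C8, C9, C5, C2, C7 and C11 and the two carbons C1 and C4 of the bridge that leaves as propene: C8-C1 and C2-C4 break, C4-C1 rises to a double bond, and the six ring bonds change their order. The labelled atoms bear about as much charge, whatever its sign, at the transition state as at the reactant end of the path. Of every 100 steps computed alike whose labelled atoms bear about as much charge, signs aside, at the transition state, acetonitrile in the conductor-like model lowers the barrier in 51, leaves it about the same in 33 and raises it in 16: this step is one of the 33 with about the same barrier; in SMD acetonitrile leaves this step's barrier about the same. On the same geometries the more reliable ωB97M-V/def2-TZVP gives this step a gas-phase barrier of 35.5 kcal/mol.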